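Start with what sits on the reacting atoms, and read it from the drawing: `O=[C:5]=[CH:7]/[CH:9]=[CH:6]\[CH:4]=[CH:2]\c1ccccn1>>O=[C:5]1[CH:7]=[CH:9][CH:6]=[CH:4][C@@H:2]1c1ccccn1`. What does C2 carry? It carries one hydrogen and a pyridine ring, joined through the ring carbon beside the ring nitrogen, and its remaining neighbour is C4, to which it is double-bonded. And C5? It has no hydrogen at all: it is the central carbon of the ketene, double-bonded to the oxygen on one side and to C7 on the other. C7 bears one hydrogen, as do C9, C6 and C4, and none of these four carries a substituent. The pyridine ring is therefore the one group on the chain, and it stands at the chain end opposite the ketene.

The step drawn here, read from left to right, is a six-electron ring closure of a dienylketene to a cyclohexa-2,4-dienone.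

Now walk along the reactant, `O=[C:5]=[CH:7]/[CH:9]=[CH:6]\[CH:4]=[CH:2]\c1ccccn1`. From the oxygen you pass C5, C7, C9, C6, C4 and C2. Besides the carbon-oxygen double bond, double bonds are drawn at C5-C7, C9-C6 and C4-C2, with C7-C9 and C6-C4 as the single bonds between them. What has to happen to reach the product, `O=[C:5]1[CH:7]=[CH:9][CH:6]=[CH:4][C@@H:2]1c1ccccn1`? The two ends of the carbon chain must meet: C5-C2 forms. That is the one new bond of the step, and no bond breaks. With C5 joined to C2, a six-membered ring closes, made of C5, C7, C9, C6, C4 and C2. What becomes of the other bonds in that ring? C5-C7 drops to a single bond, C7-C9 rises to a double bond, C9-C6 drops to a single bond, C6-C4 rises to a double bond, and C4-C2 drops to a single bond.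

What do you see at the two ends in the product? C5 is now a ketone carbon, still double-bonded to the oxygen and singly bonded to C7 and C2. C2 now has four single bonds, to hydrogen, to the pyridine ring, to C4 and to C5, and it is drawn as a stereocentre of one configuration. The pyridine ring is drawn alike on both sides, and it now sits right next to the ketone carbon.

A bond's progress is the share made of its change in Wiberg bond order from end to end of the path; the energies, electronic, in the gas phase, at B3LYP-D3(BJ)/def2-SVP, count from the minimum at the reactant end of the path. This step's barrier is 5.7 kcal/mol and its reaction energy -22.0 kcal/mol. The saddle point in numbers: C5-C2 2.23 Å (bond order 0.27). There the forming bond has come 27% of its way; in its class, 94 steps computed alike, the median is 28% and eight of ten lie between 25% and 29%: this step lies inside that span. Of these steps the half with a reaction energy of -28.2 kcal/mol or under has its saddle points at a median of 27%, the other half at 28%: in this class the two halves do not part clearly; this step is of the less downhill half. Taken class by class, 87 classes computed alike: the classes' saddle points lie at a median of 27% in the third with the most downhill median reaction energies (-107.9 kcal/mol to -31.5 kcal/mol), 39% in the middle third, 51% in the third at the uphill end (-9.5 kcal/mol to +39.7 kcal/mol); this step's class, at -28.2 kcal/mol, belongs to the middle third; for related steps textbooks know this direction, the more downhill the earlier the saddle point, as the Hammond postulate.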